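Which bonds have to be made and broken, atom by atom, in `N#C[C@@H:8]1[C:5](=O)[CH:9]=[C:2]1c1ccncc1>>N#C/[CH:8]=[C:2](/c1ccncc1)[CH:9]=[C:5]=O`?

One bond has to break: C5-C8, the single bond between the carbonyl carbon and the carbon bearing the cyano group. As drawn, from left to right, this step is an electrocyclic ring opening of a cyclobutenone to a vinylketene.

The reactant is a four-membered ring made of carbon atoms alone, and it holds one ketone group and one double bond. C5 carries the carbonyl oxygen. C8 carries the cyano group and one hydrogen, and it is a stereocentre as drawn. C2 carries a pyridine ring, attached through the carbon opposite the ring nitrogen. C9 carries one hydrogen.

The product is an open chain with C8 at one end and C5 at the other. The drawing shows no new connection between atoms that were unbonded in the reactant; the other changes are changes of bond order along the chain. C2-C8 rises to a double bond. C9-C2 drops to a single bond. C5-C9 rises to a double bond, so C5 becomes the central carbon of a ketene, doubly bonded to C9 and to oxygen. The stereocentre at C8 is gone, and the new double bond has a drawn geometry instead: the cyano group on C8 and C9 on C2 lie on the same side of it, with the pyridine ring on the opposite side.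

A reaction energy here is the product side's energy less the reactant side's, taken between the minima at the two ends of the path; the level is B3LYP-D3(BJ)/def2-SVP in the gas phase, for geometries and harmonic frequencies too; in this class one molecule becomes another; 298.15 K, every species an ideal gas at 1 atm. A correction of -1.4 kcal/mol leads from this step's reaction energy of -6.6 kcal/mol in electronic energy to -8.0 kcal/mol in free energy. -0.9 kcal/mol is the entropy term by itself: with the count of molecules unchanged, translation carries over and rotation nearly so; zero-point energy and thermal enthalpy make up the other -0.5 kcal/mol of the correction. For the 550 computed steps of whatever class in which one molecule becomes another, the largest with 23 non-hydrogen atoms, +0.7 kcal/mol is the median correction, and from -1.8 kcal/mol to +3.6 kcal/mol lie four in five; a step of an unknown class can go by this: add 0.7 kcal/mol to its electronic reaction energy, give or take 2.9 kcal/mol. In this one class 127 steps are counted: median correction -1.6 kcal/mol, four fifths of them between -2.4 kcal/mol and -0.8 kcal/mol; this step's own correction lies inside that range. For a further step of the class: take 1.6 kcal/mol off its electronic reaction energy to obtain the one in free energy; margin 0.8 kcal/mol, as far as that range reaches from the median; both margins are on the correction between the two kinds of energy, neither on the level's own error. On this step the coarser rule gives -5.9 kcal/mol against -8.0 kcal/mol computed: 2.1 kcal/mol apart, inside the coarser rule's margin of 2.9 kcal/mol. Worked with the class's median, -6.6 kcal/mol less 1.6 kcal/mol comes to -8.2 kcal/mol, 0.2 kcal/mol from the computed -8.0 kcal/mol, inside the class's margin of 0.8 kcal/mol; of the two the class's rule lands nearer.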